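The forecaster could see the structures, the bonds that change, the level, the medium and the question, and it could see no computed number at all. Those structures, for my own later use: `[BH3-:5][NH3+:3].FC(F)(F)[C:9](C1CC1)=[O:8]>>[BH2:5][NH2:3].FC(F)(F)[C@H:9](C1CC1)[OH:8]`. The step drawn here, read from left to right, is a transfer of two hydrogens from an amine borane to a carbonyl group. Partner A is `[BH3-:5][NH3+:3]`, which bears H3, B5, N3 and H5, and partner B is `[O:8]=[C:9](C1CC1)C(F)(F)F`, which bears O8 and C9.

Reading the drawing: in partner A a single bond joins boron and nitrogen, B5 carries H5 and N3 carries H3, with the formal minus on boron and the formal plus on nitrogen. Partner B has C9 double-bonded to O8, and C9 also carries a trifluoromethyl group and a cyclopropyl ring. H3-O8 and H5-C9 form, while H3-N3 and B5-H5 break. On the right of the arrow C9 carries the former H5, O8 carries the former H3, and the carbon-oxygen bond is drawn single.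

So what would someone with only this drawing say? The forecaster reasoned that the trifluoromethyl group would pull electron density away from C9 and make that carbon a good acceptor for the hydride. It expected the cyclopropyl group to blunt this pull only a little. The forecaster concluded that the barrier should come out below that of an ordinary ketone. The forecaster thought B5-H5 would be weak and cheap to break. It thought H3-N3 would be strong and would let go of H3 only once O8 had turned negative. The forecaster pictured H3 at the transition state still essentially bonded to N3. H3-N3 should be stretched slightly past its normal length, and H3-O8 should still be a long contact. The forecaster inferred an early transition state from the small shift of the proton and of the heavy atoms.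

Now the calculation, one item at a time. Energies are given in enthalpy at PBE0-D3(BJ)/def2-TZVP//B3LYP-D3(BJ)/def2-SVP in the gas phase, unless something else is named, and a barrier is counted from the complex of the two partners. The path has a single stage. For the energy of the whole step, the calculation gives a reaction energy of -18.4 kcal/mol in enthalpy between the minima at the two ends of the path at PBE0-D3(BJ)/def2-TZVP//B3LYP-D3(BJ)/def2-SVP in the gas phase. How high is the way over? The computed step needs a 3.6 kcal/mol barrier in enthalpy above the complex of the two partners at PBE0-D3(BJ)/def2-TZVP//B3LYP-D3(BJ)/def2-SVP in the gas phase. The blind forecast of 17.0 kcal/mol for the barrier in enthalpy above the complex of the two partners at PBE0-D3(BJ)/def2-TZVP//B3LYP-D3(BJ)/def2-SVP in the gas phase lies 13.4 kcal/mol over the calculated value.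

What does the saddle point ask of each partner? The structure calls for 16.4 kcal/mol of electronic energy to distort partner A into its transition-state shape at B3LYP-D3(BJ)/def2-SVP in the gas phase. It also calls for 14.7 kcal/mol of electronic energy to distort partner B into its transition-state shape at B3LYP-D3(BJ)/def2-SVP in the gas phase. Set beside these stands an electronic interaction energy of -35.7 kcal/mol between the two distorted partners at the transition state at B3LYP-D3(BJ)/def2-SVP in the gas phase.

Next, the frontier orbitals of the separate partners. Partner A brings the HOMO of partner A at -7.4 eV at B3LYP-D3(BJ)/def2-SVP, and partner B brings the LUMO of partner B at -1.6 eV at B3LYP-D3(BJ)/def2-SVP. The opposite pairing uses the HOMO of partner B at -7.8 eV at B3LYP-D3(BJ)/def2-SVP and the LUMO of partner A at 0.1 eV at B3LYP-D3(BJ)/def2-SVP. The gap from the HOMO of partner B to the LUMO of partner A at B3LYP-D3(BJ)/def2-SVP, 7.9 eV, is larger than the gap from the HOMO of partner A to the LUMO of partner B at B3LYP-D3(BJ)/def2-SVP, 5.8 eV.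

The bond orders are of Wiberg's kind, in the IAO basis and the charges are IAO charges, at B3LYP-D3(BJ)/def2-SVP. With that settled, how much charge crosses between the partners? Partner A has given up 0.29 e of charge at the transition state, and partner B has taken up 0.29 e of charge at the transition state.

Now the geometry, beginning with the bond that gives up H3. The path starts with H3-N3 at 1.03 Å at the reactant end of the path and reaches H3-N3 at 1.12 Å at the transition state. The forecast of 1.08 Å for H3-N3 is 0.04 Å shorter than the calculated value and counts as a hit. The receiving end of that transfer has H3-O8 at 1.42 Å. The forecast of 1.65 Å for H3-O8 is 0.23 Å longer than the calculated value. For scale, the path ends with H3-O8 at 0.97 Å at the product end of the path. On the side of H5 the calculation has B5-H5 at 1.23 Å at the reactant end of the path and B5-H5 at 1.36 Å at the transition state. The carbon end shows H5-C9 at 1.41 Å and H5-C9 at 1.11 Å at the product end of the path.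

How far has each bond come? Around H3 the optimised structure holds a bond order of 0.64 for H3-N3 at the transition state and a bond order of 0.25 for H3-O8. Around H5 it holds a bond order of 0.53 for B5-H5 and a bond order of 0.39 for H5-C9. The heavy-atom frame carries a bond order of 1.39 for C9-O8 and a bond order of 0.89 for B5-N3. In terms of progress, H3-N3 has made 25% of its change in bond order, and H3-O8 has made 26% of its change in bond order. At the transition state, H3-O8 and H3-N3 are about equally far along. For H5, B5-H5 has made 46% of its change in bond order at the transition state, and H5-C9 has made 42% of its change in bond order. At the transition state, B5-H5 is further along than H3-N3. Across the step, the four forming and breaking bonds have made 35% of their change in bond order on average at the transition state. The same point has a synchronicity of 0.82 at the transition state. The blind forecast that the transition state would be early holds: the transition state is early.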